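The forecaster thought of cost on seeing `CC(=O)N(C)[C:2]1=[C:7](C)[CH2:4]C[CH2:1]1>>CC(=O)N(C)[C:2]1=[CH:1]C[CH:4]=[C:7]1C.[H][H]`: two strong carbon-hydrogen bonds would have to weaken before anything was paid back. The step drawn here, read from left to right, is a loss of dihydrogen from a five-membered ring (a 1,4-elimination across the ring). The drawn reactant is a five-membered ring whose double bond bears an acetamide nitrogen at one end and a methyl group at the other. Reading the labels, the double bond joins C2 to C7, the nitrogen stands on C2 and the methyl group stands on C7. C1 is bonded to C2 and carries H1, C4 is bonded to C7 and carries H4, and an unlabelled methylene group links C1 to C4. In the drawn product H4-H1 forms, while H4-C4 and C1-H1 break. C7-C2 drops to a single bond, and C2-C1 and C4-C7 rise to double bonds, which leaves a ring diene and a molecule of dihydrogen.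

The forecaster reasoned that the new hydrogen-hydrogen bond and the extra carbon-carbon pi bond would repay the outlay only once that weakening had gone a good way. It reasoned that the step should cost energy overall, since one pi bond plus dihydrogen would not make up for two carbon-hydrogen bonds. The forecaster argued that the acetamide nitrogen should donate into the ring double bond and help the developing diene. It expected the methyl group to lend the product diene some extra stabilisation. The forecaster concluded that the barrier should sit somewhat beneath the value guessed for the bare ring. The forecaster pictured the two carbon-hydrogen bonds at the transition state as stretched well past their normal length. It expected the hydrogen-hydrogen bond to be substantially formed there yet still longer than in free dihydrogen. The forecaster judged the transition state to be central because the step should cost energy and the forming bond should stand far along.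

The optimised saddle point carries a single imaginary frequency of 1363i cm-1, and the path runs in one stage. For the energies, here the level is ωB97M-V/def2-TZVP//B3LYP-D3(BJ)/def2-SVP in the gas phase, energies are told in electronic energy and a barrier is measured from the minimum at the reactant end of the path, save where something else is named. How high is the climb? The step demands a barrier that comes to 65.6 kcal/mol in electronic energy above the minimum at the reactant end of the path at ωB97M-V/def2-TZVP//B3LYP-D3(BJ)/def2-SVP in the gas phase. The blind forecast of 68.0 kcal/mol for the barrier in electronic energy above the minimum at the reactant end of the path at ωB97M-V/def2-TZVP//B3LYP-D3(BJ)/def2-SVP in the gas phase came out 2.4 kcal/mol too high. The overall balance of the step is a 32.3 kcal/mol reaction energy in electronic energy between the minima at the two ends of the path at ωB97M-V/def2-TZVP//B3LYP-D3(BJ)/def2-SVP in the gas phase.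

The geometry comes next, starting with the bonds that break. H4 begins attached to C4, with H4-C4 measuring 1.11 Å at the reactant end of the path, and the saddle point presents H4-C4 measuring 1.58 Å at the transition state. The forecast of 1.42 Å for H4-C4 came out 0.16 Å too short. On the other side of the ring the calculation has C1-H1 measuring 1.11 Å at the reactant end of the path, and the saddle point presents C1-H1 measuring 1.58 Å at the transition state. H4-C4 at the transition state, 1.58 Å, and C1-H1, 1.58 Å, are about the same. Between the two departing hydrogens the saddle point holds H4-H1 measuring 0.99 Å at the transition state. The forecast of 1.02 Å for H4-H1 came out 0.03 Å too long, which counts as a hit. The dihydrogen that leaves shows H4-H1 measuring 0.76 Å at the product end of the path.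

For the electronic description, the charges are IAO charges and the bond orders are of Wiberg's kind, in the IAO basis, at B3LYP-D3(BJ)/def2-SVP. The three reacting bonds at the saddle point show a bond order of 0.49 for H4-H1 at the transition state, a bond order of 0.39 for H4-C4 and a bond order of 0.39 for C1-H1. Within the ring stand a bond order of 1.37 for C4-C7, a bond order of 1.35 for C2-C1 and a bond order of 1.41 for C7-C2. The departing hydrogens carry charge as well: H4 has 0.12 e on H4 at the reactant end of the path and 0.01 e on H4 at the transition state. Its partner has 0.12 e on H1 at the reactant end of the path and 0.00 e on H1 at the transition state. The ring carbons that lose them are C4, with -0.24 e on C4 at the reactant end of the path and -0.16 e on C4 at the transition state, and C1, with -0.25 e on C1 at the reactant end of the path and -0.17 e on C1 at the transition state.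

How far have the bonds come? H4-H1 has made 49% of its change in bond order. H4-C4 has made 58% of its change in bond order, and C1-H1 has made 58% of its change in bond order. H4-C4 and C1-H1 are about equally far along at the transition state, and along the path H4-C4 and C1-H1 change together. The saddle point has a synchronicity of 0.95 at the transition state. On average the three forming and breaking bonds stand at 55% of their change in bond order at the transition state. Now the place of the saddle point on the path. The blind forecast that the transition state would be central holds: the saddle point is central.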